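Here is today's case, and I want you to start with what sits around the reacting atoms: `C[C:5](=[CH2:9])[CH-:2][N+:7](c1cccnc1)=[CH2:3]>>C[C:5]1=[CH:2][N:7](c2cccnc2)[CH2:3][CH2:9]1`. Look at C3 on the left. It is a methylene end, double-bonded to N7, and N7 bears the formal positive charge and a pyridine ring. Now look at C9, the other methylene end. It is double-bonded to C5, and C5 carries a methyl group. Between C5 and N7 stands C2, a carbon with one hydrogen and the formal negative charge. What must change to reach the right-hand side? C3-C9 forms. N7-C3 drops to a single bond, C5-C9 drops to a single bond, and C2-C5 rises to a double bond. The product holds a five-membered ring with the nitrogen in it.

The step drawn here, read from left to right, is a 1,5-electrocyclisation of a C-vinyl azomethine ylide.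

So how high is the barrier of this step? And when somebody quotes "the barrier", what exactly is being quoted: counted from where, and at which level? Let us settle the terms: here the level is ωB97M-V/def2-TZVP//B3LYP-D3(BJ)/def2-SVP in the gas phase, energies are told in electronic energy and a barrier is measured from the reactant at its lowest located minimum, save where something else is named. The calculation assigns this step an 8.2 kcal/mol barrier in electronic energy above the reactant at its lowest located minimum at ωB97M-V/def2-TZVP//B3LYP-D3(BJ)/def2-SVP in the gas phase.

From where else can you count? The minimum at the reactant end of the path is a starting point of its own, and from there the computed value is an 8.2 kcal/mol barrier in electronic energy above the minimum at the reactant end of the path at ωB97M-V/def2-TZVP//B3LYP-D3(BJ)/def2-SVP in the gas phase.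

Now keep the geometries and change the level of theory. The barrier in electronic energy above the reactant at its lowest located minimum in the gas phase, always with the saddle point and the minima on both sides as optimised at B3LYP-D3(BJ)/def2-SVP, comes to 8.0 kcal/mol at B3LYP-D3(BJ)/def2-SVP, 7.0 kcal/mol at B3LYP-D3(BJ)/6-31G(d), 8.7 kcal/mol at M06-2X/6-311+G(d,p) and 8.2 kcal/mol at ωB97M-V/def2-TZVP. How far does each level move the number away from the level of the geometries? Take one comparison. Set against B3LYP-D3(BJ)/def2-SVP, B3LYP-D3(BJ)/6-31G(d)//B3LYP-D3(BJ)/def2-SVP moves the barrier, counted from the reactant at its lowest located minimum, by 1.0 kcal/mol: the two values count as about the same; both barriers are in electronic energy in the gas phase. Now take the other. Set against B3LYP-D3(BJ)/def2-SVP, M06-2X/6-311+G(d,p)//B3LYP-D3(BJ)/def2-SVP moves the barrier, counted from the reactant at its lowest located minimum, by 0.7 kcal/mol: the two values count as about the same; both barriers are in electronic energy in the gas phase.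

What happens when a continuum surrounds the molecule? Going from the gas phase to a conductor-like polarizable continuum model of acetonitrile at B3LYP-D3(BJ)/def2-SVP, in electronic energy, moves the barrier, counted from the reactant at its lowest located minimum, by 0.0 kcal/mol: the two values count as about the same. A second model of that same medium comes next, and going from the gas phase to the SMD (solvation model based on density) continuum model of acetonitrile at B3LYP-D3(BJ)/def2-SVP, in electronic energy, moves the barrier, counted from the reactant at its lowest located minimum, by 0.5 kcal/mol: the two values count as about the same. Turn to the other solvent, and going from the gas phase to a conductor-like polarizable continuum model of toluene at B3LYP-D3(BJ)/def2-SVP, in electronic energy, moves the barrier, counted from the reactant at its lowest located minimum, by 0.0 kcal/mol: the two values count as about the same. Its second model completes the set, and going from the gas phase to the SMD (solvation model based on density) continuum model of toluene at B3LYP-D3(BJ)/def2-SVP, in electronic energy, moves the barrier, counted from the reactant at its lowest located minimum, by 0.3 kcal/mol: the two values count as about the same.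

Where does the step lead? The step has a reaction energy of -46.6 kcal/mol in electronic energy between the minima at the two ends of the path at B3LYP-D3(BJ)/def2-SVP in the gas phase. The step has a reaction energy of -49.9 kcal/mol in electronic energy between the minima at the two ends of the path at ωB97M-V/def2-TZVP//B3LYP-D3(BJ)/def2-SVP in the gas phase.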